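A forecaster was given the two structures, the list of bonds that change, the level and the medium, and saw no number of the calculation. The reaction is `[H]/N=[C:5](/C/[N:8]=[N:9]/C)[NH:7]C>>[H]/N=[C:5]1/C[N:8]1[N:9](C)[NH:7]C`. In the reactant `[H]/N=[C:5](/C/[N:8]=[N:9]/C)[NH:7]C` the amidine carbon C5 carries an imine nitrogen, the methylamino nitrogen N7 and a methylene group, and that methylene links C5 to the azo unit through N8. In the product `[H]/N=[C:5]1/C[N:8]1[N:9](C)[NH:7]C` C5, the methylene carbon and N8 make up a ring of three atoms, and N7 stands on N9. Read off the drawings, C5-N8 forms, N7-N9 forms and N7-C5 breaks, while N8-N9 drops to a single bond. The four reacting atoms C5, N8, N9 and N7 close a ring of four atoms at the transition state.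

The forecaster reasoned that the reactant would give up the conjugation of its amidine in exchange for a small ring with an exocyclic double bond. It reasoned that a strong carbon-nitrogen bond would be traded for a weaker nitrogen-nitrogen single bond, so that the step should cost energy. The forecaster judged a four-centre array with three nitrogen atoms to be tight and poorly suited to orbital overlap, and it expected this to add to the barrier. From the high-lying product the forecaster inferred that the transition state should be late. The forming bonds were expected to be fairly short already. The forecaster thought ring closure at carbon the most demanding motion, so that the new carbon-nitrogen contact should still be the longer of the two.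

The geometry of the saddle point comes before its energy. The calculation gives lengths of 1.91 Å for C5-N8 and 1.45 Å for N7-N9 and 1.87 Å for N7-C5 at the transition state. For reference, the path ends with C5-N8 at 1.38 Å at the product end of the path and N7-N9 at 1.40 Å, and it starts with N7-C5 at 1.37 Å at the reactant end of the path. The saddle point carries a single imaginary frequency of 410i cm-1. The make-up of that mode is uneven among the three bonds: of the stretching of the three forming and breaking bonds in the imaginary mode, N7-C5 makes up 55%, and of the stretching of the three forming and breaking bonds in the imaginary mode, N7-N9 makes up 3%.

How far has each bond changed at this point? A convention is needed here: by bond order is meant the Wiberg bond order in the IAO basis, by charge the IAO charge, at B3LYP-D3(BJ)/def2-SVP. On that scale N7-N9 has made 93% of its change in bond order at the transition state, whereas C5-N8 has made 44% of its change in bond order. For the breaking bond, N7-C5 has made 61% of its change in bond order. The calculation also finds N8-N9 with a bond order of 1.00. As an average, the three forming and breaking bonds have made 66% of their change in bond order on average, and the calculation assigns a synchronicity of 0.80 at the transition state. As for the shape of the profile, the path has a single stage, and along the path C5-N8 lags behind N7-N9.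

The charges tell where electron density goes within the four-membered array. The calculation gives a charge of -0.13 e on N8 at the reactant end of the path and a charge of -0.34 e on N7. At the saddle point it gives a charge of -0.42 e on N8 at the transition state and a charge of -0.14 e on N7.

The energies come next, and their convention is this: barriers are counted from the minimum at the reactant end of the path; unless something else is named they are given in electronic energy, in the gas phase, at M06-2X/def2-TZVP//B3LYP-D3(BJ)/def2-SVP. The calculation gives a 90.9 kcal/mol barrier in electronic energy above the minimum at the reactant end of the path at M06-2X/def2-TZVP//B3LYP-D3(BJ)/def2-SVP in the gas phase. The product lies above the reactant, with a reaction energy of 56.1 kcal/mol in electronic energy between the minima at the two ends of the path at M06-2X/def2-TZVP//B3LYP-D3(BJ)/def2-SVP in the gas phase. The choice of functional can be checked on one geometry: the same saddle point gives a barrier in electronic energy above the minimum at the reactant end of the path in the gas phase of 90.7 kcal/mol at B3LYP-D3(BJ)/def2-SVP, 91.4 kcal/mol at ωB97M-V/def2-TZVP and 90.9 kcal/mol at M06-2X/def2-TZVP.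

The verdicts can now be taken item by item. On the position of the transition state: the blind forecast that the transition state would be late holds: the transition state is late. On the ring-closing contact: the blind forecast of 1.90 Å for C5-N8 at the transition state came out 0.01 Å too short, which counts as a hit. On the nitrogen-nitrogen contact: the forecast of 1.85 Å for N7-N9 came out 0.40 Å too long. On the height of the barrier: the blind forecast of 52.0 kcal/mol for the barrier in electronic energy above the minimum at the reactant end of the path at M06-2X/def2-TZVP//B3LYP-D3(BJ)/def2-SVP in the gas phase came out 38.9 kcal/mol too low.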